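Two bonds have to be made in `Cl[C:5]1=[CH:4]C[CH:9]=[CH:7]1.O=C[CH:1]=[CH2:2]>>O=C[C@@H:1]1[C@H:9]2C[C@H:4]([C:5](Cl)=[CH:7]2)[CH2:2]1`: C4-C2 and C9-C1. The step drawn here, read from left to right, is a Diels-Alder reaction. On the left stand two molecules. The diene `Cl[C:5]1=[CH:4]C[CH:9]=[CH:7]1` is a five-membered carbon ring with a chlorine on C5; it has double bonds between C4 and C5 and between C7 and C9, and an unlabelled methylene carbon links C4 to C9. Its partner is acrolein, `[CH2:2]=[CH:1]C=O`, with a double bond between C1 and C2, a formyl group on C1, and C2 as a methylene end. On the right stands one bicyclic molecule, `O=C[C@H:1]1[CH2:2][C@@H:4]2C[C@H:9]1[CH:7]=[C:5]2Cl`. Its six-membered ring runs through C4, C5, C7, C9, C1 and C2, and the unlabelled methylene carbon forms a one-carbon bridge across that ring from C4 to C9. Nothing is broken outright: C4-C5 drops to a single bond, C7-C9 drops to a single bond, C2-C1 drops to a single bond, and C5-C7 rises to a double bond. C4 and C9 each carry one hydrogen, C1 carries one hydrogen and the formyl group, and C2 carries two hydrogens. The chlorine-bearing C5 is bonded to C4, the carbon joined to the methylene end. Only the level of the energy changes: the geometries are those of B3LYP-D3(BJ)/def2-SVP; the energies are electronic, in the gas phase; reaction energies are differences between the separate, relaxed molecules of the two sides. From M06-2X/def2-TZVP to ωB97M-V/def2-TZVP this step's reaction energy goes from -26.6 kcal/mol to -29.3 kcal/mol, a shift of -2.7 kcal/mol. For this class (4,069 counted steps), the median shift is -2.7 kcal/mol, with eight of ten between -4.1 kcal/mol and -1.8 kcal/mol; among those counted, this step lies inside that span. For a further step of this class, take 2.7 kcal/mol off the value at M06-2X/def2-TZVP, and the result estimates its reaction energy at ωB97M-V/def2-TZVP, with a margin of 1.4 kcal/mol (how far the span above reaches from its median); the margin tells how well the one level can stand in for the other in this class, not how accurate either is. Worked on this step, -26.6 kcal/mol less 2.7 kcal/mol makes -29.3 kcal/mol: the value at ωB97M-V/def2-TZVP, to the tenth.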